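Let us start with the fork, and you can follow it on the drawn structures. The diene is `Cl[C:4]1=[CH:1][CH:8]=[CH:2]C1`, a five-membered ring with chlorine on C4. Its partner is the alkyne `N#C[C:5]#[CH:7]`, which carries a cyano group on C5 and a hydrogen on C7. The diene ends are C4 and C2, and each of them must find one alkyne carbon. Which end takes which carbon? That is the whole difference between the two paths.

On path 2, written `Cl[C:4]1=[CH:1][CH:8]=[CH:2]C1.N#C[C:5]#[CH:7]>>N#C[C:5]1=[CH:7][C@@H:2]2C[C@@:4]1(Cl)[CH:1]=[CH:8]2`, C4-C5 forms and C2-C7 forms. The carbon with the chlorine and the carbon with the cyano group become neighbours in `N#CC1=C[C@H]2C=C[C@]1(Cl)C2`. On path 1, written `Cl[C:4]1=[CH:1][CH:8]=[CH:2]C1.N#C[C:5]#[CH:7]>>N#C[C:5]1=[CH:7][C@:4]2(Cl)C[C@H:2]1[CH:8]=[CH:1]2`, C4-C7 forms and C2-C5 forms, and the product is `N#C[C:5]1=[CH:7][C@@:4]2(Cl)[CH:1]=[CH:8][C@@H:2]1C2`. Everything else is common to both. C1-C8 rises to a double bond, while C4-C1 and C8-C2 each go to single bonds, and the alkyne triple bond ends as a double bond. In both paths the reacting atoms form a ring of six atoms at the transition state.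

What do you still have to ask? How close have the two new bonds come in each saddle point? How high is each barrier? And how far does the answer hang on the method?

Take path 2 and look at its geometry. You find that C2-C7 at the transition state of path 2, 2.01 Å, is shorter than C4-C5, 2.64 Å. A word on definitions before we go on: the bond orders are of Wiberg's kind, in the IAO basis and the charges are IAO charges, at B3LYP-D3(BJ)/def2-SVP. By that yardstick, at the transition state of path 2, C2-C7 is further along than C4-C5. The alkyne carbons carry -0.11 e on C5 at the transition state of path 2 and -0.14 e on C7.

Now path 1. Here the optimised saddle point tells you that C4-C7 at the transition state of path 1, 2.10 Å, is shorter than C2-C5, 2.41 Å. Its alkyne carbons hold -0.14 e on C7 at the transition state of path 1 and -0.10 e on C5. And the diene ends? In the calculation, the two paths are about the same in the charge on C4 and the charge on C2, all at the transition state. Where along the way do these saddle points lie? The computed answer is that the transition state is early in both paths.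

Now you need energies, and a convention for them: unless something else is named, an energy here is an electronic energy at ωB97M-V/def2-TZVP on geometries from B3LYP-D3(BJ)/def2-SVP in the gas phase, and a barrier is counted from the separated molecules. What about the two products? For them, the reaction energy in electronic energy between the separate, relaxed molecules of the two sides at ωB97M-V/def2-TZVP//B3LYP-D3(BJ)/def2-SVP in the gas phase on path 1, -40.0 kcal/mol, and that on path 2, -39.2 kcal/mol, are about the same.

Then the barriers, both from the common zero. According to the calculation, going from path 1 to path 2 raises the barrier in electronic energy above the separated molecules at ωB97M-V/def2-TZVP//B3LYP-D3(BJ)/def2-SVP in the gas phase by 1.1 kcal/mol, from 16.1 kcal/mol to 17.2 kcal/mol. On these barriers at ωB97M-V/def2-TZVP, path 1 is favoured over path 2, of the paths computed.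

How firm is that verdict? Keep a caution in your notes: fewer than half of the levels tried name the same winner. You can see the point at the level of the geometries themselves, where the barrier in electronic energy above the separated molecules at B3LYP-D3(BJ)/def2-SVP in the gas phase on path 1, 10.8 kcal/mol, and that on path 2, 10.0 kcal/mol, are about the same.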